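`Fc1cccc([C@H:3]2O[CH2:6][CH:9]=[CH:8]2)c1`

Let us start with what the drawing gives us. C3 carries H3, the ring oxygen, C8 and an aryl ring with a fluorine on it. C6, the other neighbour of that oxygen, carries H6 and one more hydrogen and is joined to C9, and C8 and C9 are drawn with a double bond between them. On the board the whole change is `Fc1cccc([C@H:3]2O[CH2:6][CH:9]=[CH:8]2)c1>>Fc1cccc(-[c:3]2o[cH:6][cH:9][cH:8]2)c1.[H][H]`. As drawn, from left to right, this step is a loss of dihydrogen from a five-membered ring (a 1,4-elimination across the ring).

Reading across the arrow, we see H3-C3 and C6-H6 break and H3-H6 form, while the five-membered ring stays closed around the oxygen. In the product C3-C8 and C9-C6 each rise to a double bond, and C8-C9 drops to a single bond.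

That leaves us two questions. How high is the saddle point of this step, and how far does that number differ from level to level? The saddle point and the minima on both sides were optimised at B3LYP-D3(BJ)/def2-SVP, and every other level here is a single point on those structures. What follows is electronic energy at B3LYP-D3(BJ)/def2-SVP in the gas phase wherever nothing else is named, with each barrier counted from the reactant at its lowest located minimum.

We write up the shifts before any barrier. Set against B3LYP-D3(BJ)/def2-SVP, B3LYP/6-31G(d)//B3LYP-D3(BJ)/def2-SVP raises the barrier, counted from the reactant at its lowest located minimum, by 4.0 kcal/mol, both in electronic energy in the gas phase. Next comes the dispersion term, as a shift of its own: at B3LYP-D3(BJ)/def2-SVP, in electronic energy, the D3(BJ) dispersion term moves the barrier, counted from the reactant at its lowest located minimum, by 0.8 kcal/mol, which counts as about the same. Now we take the level that carries that term on the other basis set. Set against B3LYP-D3(BJ)/def2-SVP, B3LYP-D3(BJ)/6-31G(d)//B3LYP-D3(BJ)/def2-SVP raises the barrier, counted from the reactant at its lowest located minimum, by 3.2 kcal/mol, both in electronic energy in the gas phase. One more shift goes on the board. Set against B3LYP-D3(BJ)/def2-SVP, PBE0-D3(BJ)/def2-TZVP//B3LYP-D3(BJ)/def2-SVP moves the barrier, counted from the reactant at its lowest located minimum, by 0.3 kcal/mol, which counts as about the same, both in electronic energy in the gas phase.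

For the barriers themselves the calculation takes the same order of levels, with the geometry's own level in front, and one further level beside the others: keeping the structures of the saddle point and of the minima on both sides as B3LYP-D3(BJ)/def2-SVP gave them, the barrier in electronic energy above the reactant at its lowest located minimum in the gas phase is 48.5 kcal/mol at B3LYP-D3(BJ)/def2-SVP, 52.5 kcal/mol at B3LYP/6-31G(d), 49.3 kcal/mol at B3LYP/def2-SVP, 51.7 kcal/mol at B3LYP-D3(BJ)/6-31G(d), 47.4 kcal/mol at PBE0-D3(BJ)/def2-SVP and 48.2 kcal/mol at PBE0-D3(BJ)/def2-TZVP.

What about the products set against the reactant? The step carries a 7.3 kcal/mol reaction energy in electronic energy between the separate, relaxed molecules of the two sides at B3LYP-D3(BJ)/def2-SVP in the gas phase. Written up in the same order of levels, the calculation has a 6.5 kcal/mol reaction energy in electronic energy between the separate, relaxed molecules of the two sides at B3LYP/6-31G(d)//B3LYP-D3(BJ)/def2-SVP in the gas phase and a 5.2 kcal/mol reaction energy in electronic energy between the separate, relaxed molecules of the two sides at B3LYP/def2-SVP//B3LYP-D3(BJ)/def2-SVP in the gas phase. Next on the board stand an 8.5 kcal/mol reaction energy in electronic energy between the separate, relaxed molecules of the two sides at B3LYP-D3(BJ)/6-31G(d)//B3LYP-D3(BJ)/def2-SVP in the gas phase and a 10.6 kcal/mol reaction energy in electronic energy between the separate, relaxed molecules of the two sides at PBE0-D3(BJ)/def2-SVP//B3LYP-D3(BJ)/def2-SVP in the gas phase. The final entry is a 10.3 kcal/mol reaction energy in electronic energy between the separate, relaxed molecules of the two sides at PBE0-D3(BJ)/def2-TZVP//B3LYP-D3(BJ)/def2-SVP in the gas phase.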